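`Cl[C:8]([CH:9]=[C:2]=[O:5])=[O:7].C[Si](C)(C)[C:1]#[CH:4]>>C[Si](C)(C)[c:1]1[c:2](=[O:5])[cH:9][c:8](Cl)[o:7][cH:4]1`

`C[C:8](=[O:7])[CH:9]=[C:2]=[O:5].C[Si](C)(C)[C:1]#[CH:4]>>C[Si](C)(C)[c:1]1[c:2](=[O:5])[cH:9][c:8](C)[o:7][cH:4]1`

The two reactions shown share their class: either one, taken from left to right as drawn, is a [4+2] cycloaddition of an alpha-oxoketene with an alkyne to a 4H-pyran-4-one.

One group separates the two structures: the chlorine atom of the chloro member is a methyl group in the methyl member. The left-hand side of each reaction holds two molecules. One is the alpha-oxoketene, in which C8 bears the varied group, a double bond to O7 and a single bond to C9, while C9 is double-bonded to the ketene carbon C2. The other is the alkyne, with a triple bond between C1 and C4 and a trimethylsilyl group on C1. The right-hand side of each reaction holds one molecule with a six-membered ring. The ring closes through two new bonds, O7-C4 and C2-C1. C8-C9 rises to a double bond, and O7-C8 and C9-C2 each drop to a single bond. C4-C1, triple on the left-hand side, is a double bond on the right-hand side. No bond is gone outright. On both sides the varied group sits on C8, itself an atom whose bonds change, and next to O7, an atom of the new bond O7-C4.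

The four reaction energies are electronic energies, computed at B3LYP-D3(BJ)/def2-SVP; lower means more negative or less positive, and a lower member is named only where the two differ by more than 1.0 kcal/mol; for both members the reaction energy is taken between the separate, relaxed molecules of the two sides, right-hand side less left-hand side; the same structures, those optimised in the gas phase, are used in both media.

The reaction energies in the gas phase are -48.2 kcal/mol (the chloro member) and -60.9 kcal/mol (the methyl member); the methyl member's reaction energy is the lower of the two, by 12.7 kcal/mol.

Taken in a conductor-like polarizable continuum model of acetonitrile, the reaction energy is -46.3 kcal/mol in the chloro member's case and -58.9 kcal/mol in the methyl member's: a difference of 12.6 kcal/mol, and the methyl member lies lower.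

The difference, the methyl member's reaction energy less the chloro member's, is what a formal exchange would cost or give: the methyl member's reaction forwards together with the chloro member's backwards.

The step from the gas phase to the conductor-like model of acetonitrile changes the reaction energy of the chloro member by +1.9 kcal/mol and that of the methyl member by +2.0 kcal/mol; with its sign, the difference is -12.7 kcal/mol before and -12.6 kcal/mol after the change, 0.1 kcal/mol apart.

For this class the count runs over 333 pairs, which draw on 229 reactions: a pair's difference changes by a median of 0.4 kcal/mol, against 0.9 kcal/mol for a reaction energy alone, both as sizes; in eight pairs out of ten the change is 1.1 kcal/mol or less; a lower member can be named in the gas phase in 217 pairs: in the conductor-like model of acetonitrile the same member is lower in 196, the other in 1, and the call is too close in 20; that count includes this pair.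

Given a further pair from this class, carry the difference in the gas phase over unchanged; eight times out of ten the difference in the conductor-like model of acetonitrile lies within 1.1 kcal/mol of that; of the 217 ranked pairs the ranking survives in 196; one reaction energy alone shifts by 0.9 kcal/mol in the median, at least double the 0.4 kcal/mol of a difference; the accuracy of the continuum model is not what these counts test.

The rule, applied to this pair, misses by 0.1 kcal/mol, within the 1.1 kcal/mol allowed; the methyl member stays the lower member, in the gas phase and in the conductor-like model of acetonitrile.

How often such an estimate holds was counted on some computed cases of the class; for further cases it may hold less often.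

On the same geometries the more reliable ωB97M-V/def2-TZVP gives gas-phase reaction energies of -42.2 kcal/mol for the chloro member and -52.7 kcal/mol for the methyl member.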